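`[H]/N=[C:7](/C)[CH2:5][N:6]=[C:3]=O`

Which bonds have to be made and which broken among C5-C3, C7-N6, C5-C7 and N6-C3? Take the drawing: `[H]/N=[C:7](/C)[CH2:5][N:6]=[C:3]=O>>[H]/N=[C:7](/C)[N:6]1[C:3](=O)[CH2:5]1`. In this step, as in every member of its class, a carbon-carbon bond forms, a carbon-nitrogen bond forms, a carbon-carbon bond breaks and a carbon-nitrogen double bond becomes a single bond; the members are steps that start from one molecule, all from a public data set and recomputed here. Of a structure only the changing bonds, and which of them have an atom in common, decide on membership; 10 non-hydrogen atoms is the largest member's size.

Now read the reactant with me. What do you see? An open chain. At one end stands C7, a carbon that carries a methyl group and a double bond to a nitrogen with its hydrogen: an imine unit. The third neighbour of C7 is C5, a methylene carbon. C5 also holds N6, and N6 is the nitrogen of an isocyanate group, with a double bond to C3 and a further double bond from C3 to oxygen. What has to happen to that chain? C5-C7 breaks. C5-C3 forms, and C7-N6 forms in the same step. N6-C3 drops to a single bond. Where do the reacting atoms stand at the saddle point? C3, C5, N6 and C7 form a ring of four atoms there. And the product? You get a new ring of three atoms, closed by C5-C3. In it C3 is a carbonyl carbon, C5 a methylene carbon, and N6 bears C7 as its third neighbour.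

In this class one molecule passes through the saddle point; its barriers here are measured from the minimum at the reactant end of the path, at B3LYP-D3(BJ)/def2-SVP, gas phase, on that level's own geometries and harmonic frequencies. Vibrations keep half a quantum each even at absolute zero: the zero-point energy; its change on the way to the saddle point goes into the barrier. -2.5 kcal/mol: that is the correction of this step, whose barrier is 93.7 kcal/mol in electronic energy and 91.2 kcal/mol with zero-point energy. The class is counted over 99 steps: their median correction is -2.4 kcal/mol, and four in five of them fall between -3.3 kcal/mol and -1.5 kcal/mol; the step told here lies inside that range. Taking 2.4 kcal/mol off the electronic barrier of each of these steps gave the one with zero-point energy to within 0.9 kcal/mol in at least four cases in five: the margin to keep. What the median correction gives here, 91.3 kcal/mol, misses the computed 91.2 kcal/mol by 0.1 kcal/mol: inside the margin.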